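`O=[C:3]=[C:7](F)F.C[C:8]#[C:9]c1ccoc1`

Two bonds have to form, C7-C9 and C3-C8, and none has to break outright; the other changes sit in bonds that stay between the same atoms. Drawn out, the step is `O=[C:3]=[C:7](F)F.C[C:8]#[C:9]c1ccoc1>>C[C:8]1=[C:9](c2ccoc2)[C:7](F)(F)[C:3]1=O`. As drawn, from left to right, this step is a [2+2] cycloaddition of a ketene with an alkyne to a cyclobutenone.

Reading the left side: in the ketene, C3 holds the oxygen by a double bond and is double-bonded to C7 as well, so C3 has two double bonds and no other neighbour. C7 carries both fluorines. In the alkyne, C8 carries the methyl group, C9 carries the furan ring, and the two are joined by a triple bond.

Reading the right side: C3, C7, C9 and C8 close a four-membered ring. C7-C3 drops to a single bond, and C8-C9 is drawn as a double bond, now inside the ring. C3 keeps its oxygen as a ring carbonyl, C7 keeps both fluorines and has become a saturated ring carbon, C8 still has its methyl group, and C9 still has the furan ring. Note the pairing: the carbon holding the oxygen is joined to the methyl-bearing carbon, and the carbon holding the fluorines is joined to the furan-bearing carbon.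

Conventions for everything below: unless the sentence names something else, read every energy as electronic energy at B3LYP-D3(BJ)/def2-SVP in the gas phase and every barrier as measured from the complex of the two partners. Also, the charges are IAO charges and the bond orders are of Wiberg's kind, in the IAO basis.

Where do C3-C8 and C7-C9 stand on the climb? Once 1% of the stretch of the path in which the bonds change lies behind, the electronic energy at B3LYP-D3(BJ)/def2-SVP in the gas phase has come to 2.8 kcal/mol above the complex of the two partners; C7-C9 measures 2.97 Å (bond order 0.01), C3-C8 measures 2.38 Å (0.12).

Where does the transition state lie? 11% of the stretch of the path in which the bonds change lies before the transition state. The two forming bonds have made 17% of their change in bond order at the transition state, on average: by that measure (under 40% early, over 60% late) it is early; where it lies on the way, in per cent of the stretch, is another measure.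

How high is the barrier? The climb comes out as a 4.4 kcal/mol barrier at B3LYP-D3(BJ)/def2-SVP in the gas phase, in electronic energy, above the complex of the two partners. Right beside it stands a 6.9 kcal/mol barrier at ωB97M-V/def2-TZVP//B3LYP-D3(BJ)/def2-SVP in the gas phase, in electronic energy, above the complex of the two partners. The path runs in two stages through a single transition state, with no minimum between them.

Do the two new bonds change together, or one after the other? Along the path C7-C9 lags behind C3-C8. For the numbers on that, C3-C8 has made half of its change by 17% of the stretch of the path in which the bonds change, and C7-C9 has made half of its change by 68% of that stretch.

What do C3-C8 and C7-C9 look like further along? Once 50% of the stretch of the path in which the bonds change lies behind, the electronic energy at B3LYP-D3(BJ)/def2-SVP in the gas phase has come to 4.0 kcal/mol below the complex of the two partners; C7-C9 measures 2.53 Å (bond order 0.26), C3-C8 measures 1.54 Å (0.84).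

At 50% of that stretch the path is not yet at its end: the energy there lies 66.5 kcal/mol above the minimum at the product end of the path. The calculation finds a reaction energy of -70.5 kcal/mol at B3LYP-D3(BJ)/def2-SVP in the gas phase, in electronic energy, between the minima at the two ends of the path.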